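`CC1=[CH:4][O:7][C:5](N)=[CH:9]C1`

What becomes of the bonds C4-C9 and C4-O7 in the step `CC1=[CH:4][O:7][C:5](N)=[CH:9]C1>>CC1=[CH:4][CH:9]([C:5](N)=[O:7])C1`, and what barrier does the step have?

A carbon-carbon bond forms, a carbon-oxygen bond breaks, a carbon-oxygen single bond becomes a double bond and a carbon-carbon double bond becomes a single bond: this pattern the step shares with the other members of its class, steps that start from one molecule, all from a public data set, all recomputed at one level. The sorting looks at the changing bonds and at which of them share an atom, at nothing beyond in the molecule; the members hold up to 10 non-hydrogen atoms.

C4-C9 has to be made and C4-O7 has to be broken. The reactant is a six-membered ring that holds one oxygen atom, O7, and two carbon-carbon double bonds, with a ring methylene between the two double bonds. C4 carries one hydrogen, is bonded to O7 and is doubly bonded to the ring carbon that bears the methyl group. C5 stands on the other side of O7, carries the amino group and is doubly bonded to C9. C9 carries one hydrogen and is bonded to the ring methylene. Along the chain C4, O7, C5, C9 the two atoms of the new bond are three bonds apart. At the saddle point C4, O7, C5 and C9 form a ring of four atoms. C5-O7 rises to a double bond, and C5-C9 drops to a single bond. The product is a cyclobutene: C4 now bears C9 in place of O7, and C9 bears the amide group, built from C5, O7 and the amino group.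

In this class one molecule passes through the saddle point; level, geometries and harmonic frequencies: B3LYP-D3(BJ)/def2-SVP, gas phase; both barriers count from the minimum at the reactant end of the path. Zero-point energy is what a molecule's vibrations keep at absolute zero; a barrier takes in its change from starting point to saddle point. The electronic barrier of this step, 76.8 kcal/mol, becomes 73.7 kcal/mol with zero-point energy: the correction amounts to -3.1 kcal/mol. Among 79 steps of this class the correction runs from -3.1 kcal/mol to -1.4 kcal/mol in four cases of five, with -2.3 kcal/mol as its median; the step told here lies at the lower end of that range. Taking 2.3 kcal/mol off the electronic barrier of each of these steps gave the one with zero-point energy to within 0.9 kcal/mol in at least four cases in five: the margin to keep. 76.8 kcal/mol less 2.3 kcal/mol leaves 74.5 kcal/mol; computed: 73.7 kcal/mol; the gap, 0.8 kcal/mol, lies inside the margin.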